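`FC(F)(F)O[C:8](=[CH2:6])[CH2:9][O:7][C:4]#[N:3]`

The ring of six atoms at the transition state runs from N3 through C4, O7, C9, C8 and C6 and closes back on N3, as the drawn reaction lets you trace: `FC(F)(F)O[C:8](=[CH2:6])[CH2:9][O:7][C:4]#[N:3]>>FC(F)(F)O[C:8]([CH2:6][N:3]=[C:4]=[O:7])=[CH2:9]`. The starting material is a small open chain of three carbons with a cyanate group at one end. C9 is a methylene carrying O7, and O7 is joined to C4, which has a triple bond to N3. The middle carbon, C8, has a double bond to the methylene end C6 and carries a trifluoromethoxy group, an oxygen linking C8 to a carbon with three fluorines. C6 and C9 each carry two hydrogens and nothing else outside the ring. In the one step drawn, N3-C6 forms and O7-C9 breaks. Along the carbon chain, C8-C6 drops to a single bond and C9-C8 rises to a double bond. In the cyanate unit, N3-C4 drops to a double bond and C4-O7 rises to a double bond. The product is an isocyanate with its nitrogen on C6, and C9 is the new methylene end of the alkene.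

This reaction's class has a card (the numbers of one class's reactions, counted together), which rests on 34 reactions of our own computing; each is, as drawn, a [3,3]-sigmatropic rearrangement of an allylic cyanate or thiocyanate to an isocyanate or isothiocyanate; all of them start from an allyl cyanate. Among the card's reactions the group on the middle allyl carbon of the cyanate changes; that is all in which they differ as drawn. At ωB97M-V/def2-TZVP//B3LYP-D3(BJ)/def2-SVP in the gas phase, all energies are electronic; a barrier counts from the minimum at the reactant end of the path. On the card the middle eight tenths of the barriers run from 18.8 kcal/mol to 23.4 kcal/mol, around a median of 20.0 kcal/mol. For a member left out, the estimate by the others' median lies 1.3 kcal/mol from its calculated barrier on the mean; it comes within two kcal/mol for 79% of the members. Left out in its turn, this reaction is given 20.0 kcal/mol. Computed for this reaction itself, the barrier is 22.4 kcal/mol. Against the card's middle eight tenths this barrier lies inside the span. The estimate is 2.4 kcal/mol too low; this miss is larger than the card's mean error, 1.3 kcal/mol. At the saddle point, N3-C6 spans 2.33 Å to 2.44 Å over the card's middle eight tenths, is estimated at 2.41 Å and calculated at 2.38 Å; O7-C9 spans 1.97 Å to 2.07 Å over the card's middle eight tenths, is estimated at 2.02 Å and calculated at 1.99 Å.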